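`CS[c:3]1o[cH:5][cH:8][cH:1]1.O=C[CH:9]=[CH2:2]`

I start with the bonds. C3-C2 forms. C5-C9 forms. C3-C1 drops to a single bond, and C8-C5 drops to a single bond as well. C2-C9 drops to a single bond. C1-C8 rises to a double bond. That is the whole bookkeeping for `CS[c:3]1o[cH:5][cH:8][cH:1]1.O=C[CH:9]=[CH2:2]>>CS[C@:3]12O[C@H:5]([CH:8]=[CH:1]1)[C@H:9](C=O)[CH2:2]2`.

Now I place the groups. C3 of `CS[c:3]1[cH:1][cH:8][cH:5]o1` carries the methylthio group, and the ring oxygen joins C3 to C5. In `[CH2:2]=[CH:9]C=O`, C9 carries the aldehyde group and C2 is the methylene end. At the transition state the reacting atoms form a ring of six atoms; the approach is endo, with the aldehyde carbonyl group s-cis to the C2-C9 double bond.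

How high is the saddle point? And what does that question mean, when one saddle point can carry several numbers? I fix a convention: the level is ωB97M-V/def2-TZVP//B3LYP-D3(BJ)/def2-SVP in the gas phase and the energies are given in electronic energy, unless something else is named; a barrier is counted from the separated molecules.

With that fixed, I get a barrier in electronic energy above the separated molecules at ωB97M-V/def2-TZVP//B3LYP-D3(BJ)/def2-SVP in the gas phase that comes to 18.8 kcal/mol.

I stay with these geometries and ask what other levels give. Side by side, the barrier in electronic energy above the separated molecules in the gas phase, always with the saddle point and the minima on both sides as optimised at B3LYP-D3(BJ)/def2-SVP, comes to 14.1 kcal/mol at B3LYP-D3(BJ)/def2-SVP, 18.3 kcal/mol at B3LYP-D3(BJ)/def2-TZVP, 18.6 kcal/mol at M06-2X/def2-TZVP, 17.0 kcal/mol at ωB97X-D/def2-SVP and 18.8 kcal/mol at ωB97M-V/def2-TZVP. I take the geometry's own level as the reference. Then in electronic energy in the gas phase, the change from B3LYP-D3(BJ)/def2-SVP to ωB97X-D/def2-SVP//B3LYP-D3(BJ)/def2-SVP raises the barrier, counted from the separated molecules, by 2.8 kcal/mol. With the triple-zeta basis, in electronic energy in the gas phase, the change from B3LYP-D3(BJ)/def2-SVP to B3LYP-D3(BJ)/def2-TZVP//B3LYP-D3(BJ)/def2-SVP raises the barrier, counted from the separated molecules, by 4.2 kcal/mol. For the third functional, in electronic energy in the gas phase, the change from B3LYP-D3(BJ)/def2-SVP to M06-2X/def2-TZVP//B3LYP-D3(BJ)/def2-SVP raises the barrier, counted from the separated molecules, by 4.5 kcal/mol.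

Back to the bare electronic energy, and now I change the kind of energy, one at a time. Zero-point energy is the start: going from electronic energy to electronic energy with zero-point energy at B3LYP-D3(BJ)/def2-SVP in the gas phase raises the barrier, counted from the separated molecules, by 1.5 kcal/mol. The calculation then has a barrier in electronic energy with zero-point energy above the separated molecules at ωB97M-V/def2-TZVP//B3LYP-D3(BJ)/def2-SVP in the gas phase that comes to 20.3 kcal/mol.

Next, enthalpy. The enthalpy of activation is the enthalpy of the saddle point minus that of the starting molecules, thermal terms included. Here going from electronic energy to enthalpy at B3LYP-D3(BJ)/def2-SVP in the gas phase moves the barrier, counted from the separated molecules, by 0.7 kcal/mol, which counts as about the same. This kind comes out as a barrier in enthalpy above the separated molecules at ωB97M-V/def2-TZVP//B3LYP-D3(BJ)/def2-SVP in the gas phase that comes to 19.5 kcal/mol.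

What does the next step along this line do? In the computed frequencies, going from electronic energy to free energy (harmonic, 1 atm) at B3LYP-D3(BJ)/def2-SVP in the gas phase raises the barrier, counted from the separated molecules, by 14.9 kcal/mol. I write down a barrier in free energy (harmonic, 1 atm) above the separated molecules at ωB97M-V/def2-TZVP//B3LYP-D3(BJ)/def2-SVP in the gas phase that comes to 33.7 kcal/mol.

What happens when the low modes are treated differently? I find a barrier in free energy (low modes after Grimme, 1 atm) above the separated molecules at ωB97M-V/def2-TZVP//B3LYP-D3(BJ)/def2-SVP in the gas phase that comes to 33.9 kcal/mol.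

The standard state remains. With harmonic modes I note a barrier in free energy (harmonic, 1 M) above the separated molecules at ωB97M-V/def2-TZVP//B3LYP-D3(BJ)/def2-SVP in the gas phase that comes to 31.8 kcal/mol. With both changes made, the same saddle point carries a barrier in free energy (low modes after Grimme, 1 M) above the separated molecules at ωB97M-V/def2-TZVP//B3LYP-D3(BJ)/def2-SVP in the gas phase that comes to 32.0 kcal/mol.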